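Which bonds have to be made and broken in `Cl/[C:3](=[CH:7]/[CH:8]=[CH2:4])[CH:2]=[CH2:5]>>Cl[C:3]1=[CH:2][CH2:5][CH2:4][CH:8]=[CH:7]1`? One bond forms, C4-C5, and no bond breaks. The other five changes are changes of order: C4-C8 drops to a single bond, C7-C3 drops to a single bond, C2-C5 drops to a single bond, C8-C7 rises to a double bond, and C3-C2 rises to a double bond.

Where do these bonds stand in the reactant? Read along the open chain, the carbons run C5, C2, C3, C7, C8, C4. Double bonds and single bonds alternate along that line, with C2-C5, C7-C3 and C4-C8 drawn double, and C3-C2 and C8-C7 drawn single. Each of the five bonds of the chain changes its order, and the new bond joins the two methylene ends, C4 and C5.

Can those two ends reach each other? The drawing places the chlorine and C8 on opposite sides of the C7-C3 double bond. C2 and C8 therefore stand on the same side of it, and the two arms of the chain point toward one another.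

What happens to the chlorine and the hydrogens? The chlorine stays on C3, an inner carbon of the chain, and its bond is absent from the list of changes. No hydrogen moves: C4 and C5 are methylene carbons on both sides of the arrow.

What stands at the end? The product is a ring of six carbons, running C2, C3, C7, C8, C4, C5. Its two double bonds, C3-C2 and C8-C7, are linked through C7-C3, and the chlorine now sits on a ring double bond. Three double bonds have given way to two double bonds and one new single bond.

How high is the barrier to this ring closure, and how far does it differ from one setting to another?

Energies are electronic, at B3LYP-D3(BJ)/def2-SVP; the barrier is counted from the minimum at the reactant end of the path; each number in a solvent rests on single points at the gas-phase geometries and is set against the gas phase; 0.5 kcal/mol or less counts as about the same.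

For this ring closure, the calculation finds a barrier of 19.4 kcal/mol in the gas phase.

For acetonitrile, the conductor-like model lowers the barrier by 0.4 kcal/mol; SMD lowers it by 0.9 kcal/mol: the first counts as about the same as in the gas phase.

For toluene, the conductor-like model lowers the barrier by 0.2 kcal/mol; SMD lowers it by 0.7 kcal/mol: the first counts as about the same as in the gas phase.

Between the two solvents in the conductor-like model the barrier differs by 0.2 kcal/mol, which counts as about the same.

By charge is meant the IAO charge.

The labelled atoms are the six chain carbons C2, C3, C4, C5, C7 and C8 as drawn, and at them C4-C5 forms, C4-C8, C7-C3 and C2-C5 go from double to single, and C8-C7 and C3-C2 go from single to double.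

The labelled atoms bear about as much charge, whatever its sign, at the transition state as at the reactant end of the path.

Of every 100 steps computed alike whose labelled atoms bear about as much charge, signs aside, at the transition state, acetonitrile in the conductor-like model lowers the barrier in 51, leaves it about the same in 33 and raises it in 16: this step is one of the 33 with about the same barrier; in SMD acetonitrile lowers this step's barrier.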